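On the ketene `C[C:1](=[O:4])[C:8](c1ccccn1)=[C:5]=[O:7]`, C8 carries a pyridine ring, joined through the carbon next to the ring nitrogen, and an acetyl group whose carbonyl carbon is C1 and whose oxygen is O4, with a methyl group on C1. On the alkyne `CO[C:3]#[CH:6]`, C3 carries a methoxy group and C6 carries one hydrogen. The step as drawn is `C[C:1](=[O:4])[C:8](c1ccccn1)=[C:5]=[O:7].CO[C:3]#[CH:6]>>CO[c:3]1[c:5](=[O:7])[c:8](-c2ccccn2)[c:1](C)[o:4][cH:6]1`.

The step drawn here, read from left to right, is a [4+2] cycloaddition of an alpha-oxoketene with an alkyne to a 4H-pyran-4-one.

C5 is the central ketene carbon, double-bonded to C8 on one side and to O7 on the other. The product `CO[c:3]1[c:5](=[O:7])[c:8](-c2ccccn2)[c:1](C)[o:4][cH:6]1` is a single molecule that holds every atom of both reactants. Its new ring has six members, five carbons and one oxygen. Two bonds form: O4-C6 joins the acetyl oxygen to the hydrogen-bearing alkyne carbon, and C5-C3 joins the central ketene carbon to the methoxy-bearing alkyne carbon. In the ring as drawn, C1-C8 rises to a double bond, O4-C1 drops to a single bond, C8-C5 drops to a single bond, and the triple bond C6-C3 becomes a double bond. On the product side, the ring oxygen O4 stands between the methyl-bearing C1 and the hydrogen-bearing C6, and the ketone carbon C5, with O7 on it, stands between the methoxy-bearing C3 and the pyridine-bearing C8.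

The two levels differ in how the energy is computed, not in the structures: the geometries are those of B3LYP-D3(BJ)/def2-SVP; the comparison is of electronic energies in the gas phase; a reaction energy is the difference between the separate, relaxed molecules of the two sides. From B3LYP/def2-SVP to B3LYP-D3(BJ)/def2-SVP this step's reaction energy goes from -57.8 kcal/mol to -64.6 kcal/mol; that is a shift of -6.8 kcal/mol. Within the class, over 277 counted steps, the shift has a median of -6.0 kcal/mol, eight of ten from -7.2 kcal/mol to -4.8 kcal/mol; among those counted, this step lies inside that span. On a further step of the class, the class's rule gives that step's reaction energy at B3LYP-D3(BJ)/def2-SVP as the one at B3LYP/def2-SVP less 6.0 kcal/mol; 1.2 kcal/mol is the margin (how far that span reaches from its median); what the margin covers is the shift's spread among the counted steps, not the error of either level. On this step: -57.8 kcal/mol less 6.0 kcal/mol gives -63.8 kcal/mol; at B3LYP-D3(BJ)/def2-SVP the calculation gives -64.6 kcal/mol, 0.8 kcal/mol away, inside the margin.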